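Student: In `CCC(=O)[C:8]1=[CH:6][C@H:7](c2ccccc2)[N:1]=[N:4][CH2:3]1>>CCC(=O)[C:8](/[CH:6]=[CH:7]\c1ccccc1)=[CH2:3].[N:1]#[N:4]`, which bonds have to be made and broken, and what does each reacting atom carry?

Tutor: Two bonds have to break, C7-N1 and C3-N4, and these are the two links that tie the nitrogen pair to the carbons. The step drawn here, read from left to right, is a retro-Diels-Alder loss of dinitrogen from a 3,6-dihydropyridazine to a diene.

Take the reactant as drawn. It has a six-membered ring of C8, C6, C7, N1, N4 and C3, so four carbons and two nitrogens. The ring holds two double bonds, C6-C8 and N4-N1. C3 is a methylene group between C8 and N4. C7 bears a phenyl group and one hydrogen, and it is the stereocentre of the ring. C6 bears one hydrogen. C8 bears a propanoyl group, attached through its carbonyl carbon. N1 and N4 carry no hydrogen: each has one ring carbon and the other nitrogen as neighbours.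

No bond forms between atoms that were unbonded in the reactant. The other four changes are changes of order in bonds already there. C7-C6 rises to a double bond. C8-C3 rises to a double bond. C6-C8 drops to a single bond. N4-N1 goes from a double bond to a triple bond.

The ring is gone. N1 and N4 leave as dinitrogen, `N#N`, and the carbons remain as the open-chain diene `[CH2:3]=[C:8](/[CH:6]=[CH:7]\c1ccccc1)C(=O)CC`. In it C3 is a terminal methylene group on C8, which keeps the propanoyl group, and C7 is an alkene carbon bearing the phenyl group and one hydrogen, with the C7-C6 double bond drawn cis.

The geometries come from B3LYP-D3(BJ)/def2-SVP; the barriers, electronic energies in the gas phase, count from the reactant at its lowest located minimum. At M06-2X/def2-TZVP this step's barrier is 11.0 kcal/mol, at ωB97M-V/def2-TZVP 12.7 kcal/mol: a move by +1.7 kcal/mol. Its class, 326 steps computed alike, has a median of +1.1 kcal/mol for that change, with eight of ten from +0.9 kcal/mol to +1.5 kcal/mol: this step lies over the upper end of that span. The barrier at M06-2X/def2-TZVP with the class's median added came within 0.4 kcal/mol of the barrier at ωB97M-V/def2-TZVP in eight of ten or more of these steps: allow for as much on a next step of the class. On this step itself 11.0 kcal/mol with the median added gives 12.1 kcal/mol, 0.6 kcal/mol from the 12.7 kcal/mol at ωB97M-V/def2-TZVP: outside that allowance.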